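`CCOC(=O)/[CH:7]=[CH:6]/[CH:9]=[CH:3]/COC[CH:1]=[CH2:4]`

The bonds to make are C3-C1 and C7-C4, and I read them off `CCOC(=O)/[CH:7]=[CH:6]/[CH:9]=[CH:3]/COC[CH:1]=[CH2:4]>>CCOC(=O)[C@@H:7]1[CH2:4][C@@H:1]2COC[C@@H:3]2[CH:9]=[CH:6]1`. No bond has to break outright. C1-C4 drops to a single bond. C3-C9 drops to a single bond, C6-C7 does too, and C9-C6 rises to a double bond. The step drawn here, read from left to right, is an intramolecular Diels-Alder reaction.

I check the drawing once more. C7, C6, C9 and C3 make up the diene chain, with the ester group on C7. C1 and C4 are the two alkene carbons at the end of the tether. A chain of carbon, oxygen and carbon ties C3 to C1. So the product has two rings: a six-membered carbocycle holding C7, C4, C1, C3, C9 and C6, and a five-membered ring holding the oxygen. They share C3-C1.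

Now I fix the structures. The saddle point and the minima on both sides were optimised at B3LYP-D3(BJ)/def2-SVP, and every other level I use is a single point on those structures. At the saddle point the ring fusion is cis. The carbonyl group on C7 is s-cis, its oxygen on the same side of its bond to C7 as C6-C7.

How high is the saddle point above the reactant? How far does that number differ from level to level? And what does the reaction energy come to at each?

The level is B3LYP-D3(BJ)/def2-SVP in the gas phase and the energies are given in electronic energy, unless something else is named; a barrier is counted from the reactant at its lowest located minimum. I begin at home, where the calculation gives a barrier of 20.2 kcal/mol in electronic energy above the reactant at its lowest located minimum at B3LYP-D3(BJ)/def2-SVP in the gas phase. For the two ends of the step I take a reaction energy in electronic energy between the separate, relaxed molecules of the two sides at B3LYP-D3(BJ)/def2-SVP in the gas phase that comes to -32.5 kcal/mol.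

Next I keep the basis set and strip one term from the level. That single point has a barrier of 27.4 kcal/mol in electronic energy above the reactant at its lowest located minimum at B3LYP/def2-SVP//B3LYP-D3(BJ)/def2-SVP in the gas phase. Its ends come with a reaction energy in electronic energy between the separate, relaxed molecules of the two sides at B3LYP/def2-SVP//B3LYP-D3(BJ)/def2-SVP in the gas phase that comes to -26.8 kcal/mol. I note the term on its own: at B3LYP-D3(BJ)/def2-SVP, in electronic energy, the D3(BJ) dispersion term lowers the barrier, counted from the reactant at its lowest located minimum, by 7.2 kcal/mol.

Then I change the functional and take two basis sets, one after the other. The first of the pair yields a barrier of 23.4 kcal/mol in electronic energy above the reactant at its lowest located minimum at M06-2X/6-311+G(d,p)//B3LYP-D3(BJ)/def2-SVP in the gas phase. Beside it I write a reaction energy in electronic energy between the separate, relaxed molecules of the two sides at M06-2X/6-311+G(d,p)//B3LYP-D3(BJ)/def2-SVP in the gas phase that comes to -35.2 kcal/mol. I log the shift: set against B3LYP-D3(BJ)/def2-SVP, M06-2X/6-311+G(d,p)//B3LYP-D3(BJ)/def2-SVP raises the barrier, counted from the reactant at its lowest located minimum, by 3.2 kcal/mol, both in electronic energy in the gas phase.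

The second of the pair yields a barrier of 24.8 kcal/mol in electronic energy above the reactant at its lowest located minimum at M06-2X/def2-TZVP//B3LYP-D3(BJ)/def2-SVP in the gas phase. Beside it goes a reaction energy in electronic energy between the separate, relaxed molecules of the two sides at M06-2X/def2-TZVP//B3LYP-D3(BJ)/def2-SVP in the gas phase that comes to -33.3 kcal/mol. Again the shift: set against B3LYP-D3(BJ)/def2-SVP, M06-2X/def2-TZVP//B3LYP-D3(BJ)/def2-SVP raises the barrier, counted from the reactant at its lowest located minimum, by 4.7 kcal/mol, both in electronic energy in the gas phase.

One level remains. It yields a barrier of 25.0 kcal/mol in electronic energy above the reactant at its lowest located minimum at ωB97X-D/6-311+G(d,p)//B3LYP-D3(BJ)/def2-SVP in the gas phase. Its ends carry a reaction energy in electronic energy between the separate, relaxed molecules of the two sides at ωB97X-D/6-311+G(d,p)//B3LYP-D3(BJ)/def2-SVP in the gas phase that comes to -37.2 kcal/mol. I close the list with its shift: set against B3LYP-D3(BJ)/def2-SVP, ωB97X-D/6-311+G(d,p)//B3LYP-D3(BJ)/def2-SVP raises the barrier, counted from the reactant at its lowest located minimum, by 4.8 kcal/mol, both in electronic energy in the gas phase.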